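`[Rh+2:5]<-1<-2<-3<-4([O:1]C(=[O:6])C(C)(C)C)(<-[n:3]5c(C(=O)[NH:2]c6nn[nH]n6)cc(CCCC)cc5-c5cccc([cH:7]5)C)<-[cH]5[cH]1[cH]4[cH]3[cH-]52>>[Rh+2:5]<-1<-2<-3<-4<-5(<-[O:1]=C(C(C)(C)C)[OH:6])([c:7]6c(C)cccc6-c6[n:3]1c(C(=O)[NH:2]c1nn[nH]n1)cc(c6)CCCC)<-[cH-]1[cH]5[cH]4[cH]2[cH]13`

Begin at the far end of the drawing, at the tetrazole ring. Its carbon carries the amide nitrogen bearing H2, and the amide carbonyl leads on to a pyridine ring, joining it at a carbon beside N3. A butyl chain sits on the pyridine carbon opposite N3, and the other carbon beside N3 holds an aryl ring. In that aryl ring, C7 bears H7 and lies between the carbon joined to the pyridine and the carbon bearing a methyl group. From the pyridine, N3 leads to the metal, Rh5.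

At the start Rh5 carries cyclopentadienyl and pivalate. O1 links the pivalate to Rh5, and O6 is its carbonyl oxygen. Behind both energies and geometries stands OrbMol v2, a neural network potential. The whole holds one positive charge overall, and the counterion was left out. What happens here is a carbon-hydrogen cleavage at rhodium in which a bound carboxylate takes the hydrogen. In the drawing Rh5-C7 and H7-O6 form while C7-H7 breaks. In the end structure, the pivalate has become pivalic acid, held to Rh5 through O1, and the new link from Rh5 to C7 completes a ring through N3 and the two carbons joining the pyridine to the aryl ring.

The drawing leaves several questions open. Where does C7 stand before any link to the metal is drawn? At the start C7 is within reach of Rh5, a contact that is not drawn. In the first minimum Rh5-C7 is 2.48 Å, at the transition state 2.18 Å, in the second minimum 2.03 Å. How far has H7 travelled at the transition state? In the first minimum C7-H7 is 1.08 Å, at the transition state 1.29 Å. H7-O6 runs from 1.36 Å in the transition structure to 0.99 Å in the second minimum. Does H7 pass in line from C7 to O6? At the transition state the angle C7-H7-O6 comes to 168°. Does the amide H2 stay near O1 throughout? The contact H2···O1 runs from 1.8 Å in the first minimum to 1.8 Å in the transition state and to 1.9 Å in the second minimum. What happens to the link between the metal and the pivalate? Rh5-O1 passes from 2.05 Å through 2.10 Å at the transition state to 2.16 Å. How does the new ring take shape around Rh5? The angle N3-Rh5-C7 is 79° in the transition state and 80° in the second minimum, and the angle O1-Rh5-C7 is 98° at the saddle.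

The energies come last. OrbMol v2 approximates ωB97M-V/def2-TZVPD, and a small network trained at that level on similar steps corrected the electronic energies. The start is the form with one carboxylate arm free, and the cost of getting there from the chelate is left out. Numbers mean gas-phase electronic energy, measured from the starting minimum. The step has to cross a 10.1 kcal/mol barrier. A single initial conformer lies behind the barrier. The end lies 6.0 kcal/mol below the start, leaving a barrier of 16.1 kcal/mol for the way back. Zero-point energy is missing from the electronic energies, while a hydrogen moves in this step. This is a single step of the cycle, from a complex taken as formed.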